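For the step `O=[N+]([O-])c1ccc(-c2cc[c:2]([N+:6]#[C-:5])cc2)cc1>>O=[N+]([O-])c1ccc(-c2cc[c:2]([C:5]#[N:6])cc2)cc1`, how high is the barrier, and how far does it differ across the settings of the calculation?

C2-C5 has to form and C2-N6 has to break. One bond forms and one breaks, and C2 carries both. On the left, C2 is a ring carbon bound to N6, and N6 is bound to C5 by a triple bond, with C5 as the end atom. The drawing gives N6 a positive formal charge and C5 a negative one: this is an isocyano group, and the reactant is an isocyanide. On the right, C2 is bound to C5, C5 is bound to N6 by a triple bond, and N6 is the end atom: this is a cyano group, with neither atom bearing a formal charge, and the product is a nitrile. The two atoms of the group thus keep their triple bond on both sides of the arrow and swap places relative to the ring. The molecular formula is unchanged, so reactant and product are isomers. C2 has three neighbours on each side: two ring carbons and one atom of the group. That third neighbour is N6 on the left and C5 on the right. The rest stands as drawn on both sides: two six-membered rings joined by a single bond, with C2 para to that bond, and a nitro group para to it on the other ring. The nitro group keeps its formal charges on both sides of the arrow. The answer needs the energy of the saddle point between these two structures.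

Energies are electronic, at B3LYP-D3(BJ)/def2-SVP; the barrier is counted from the minimum at the reactant end of the path; each number in a solvent rests on single points at the gas-phase geometries and is set against the gas phase; 0.5 kcal/mol or less counts as about the same.

Computed from these structures, the step has a barrier of 42.1 kcal/mol in the gas phase.

In the conductor-like model acetonitrile raises the barrier by 0.3 kcal/mol and toluene raises it by 0.2 kcal/mol: both count as about the same as in the gas phase.

In SMD acetonitrile lowers the barrier by 0.5 kcal/mol and toluene lowers it by 0.3 kcal/mol: both count as about the same as in the gas phase.

The two continuum models part most for acetonitrile: SMD gives a barrier 0.8 kcal/mol lower than the conductor-like model.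

Charges are IAO charges.

The labelled atoms are C2, the ring carbon that carries the group, and C5 and N6, the carbon and the nitrogen of that group as drawn; at them C2-C5 forms and C2-N6 breaks.

Signs aside, the labelled atoms bear about as much charge at the transition state as at the reactant end of the path.

In every 100 steps computed alike whose labelled atoms bear about as much charge, signs aside, at the transition state, acetonitrile in the conductor-like model lowers the barrier in 51, raises it in 16 and leaves it about the same in 33: this step belongs to the 33 with about the same barrier; in SMD acetonitrile leaves this step's barrier about the same.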